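The structures as drawn already fix where the change sits. Both reactions share the five-membered ring `O=C1CC[N+:5](=[CH2:6])[N-:9]1`, which carries a positive N5 with the exocyclic methylene end C6 and a negative N9 beside the ring carbonyl. Its partner is a terminal alkyne, either `CN(C)C(=O)C[C:4]#[CH:2]` or `Fc1cccc(C[C:4]#[CH:2])c1`, with C2 as the terminal carbon and C4 as the inner one. In each alkyne, C4 bears a saturated methylene. The varied group, dimethylcarbamoyl or 3-fluorophenyl, is bonded to that methylene and to no reacting atom. For the dimethylcarbamoyl member, the reaction as drawn is `O=C1CC[N+:5](=[CH2:6])[N-:9]1.CN(C)C(=O)C[C:4]#[CH:2]>>CN(C)C(=O)C[C:4]1=[CH:2][CH2:6][N:5]2CCC(=O)[N:9]21`. Two bonds form, C6-C2 and N9-C4, while C6-N5 drops to a single bond and C2-C4 drops from a triple to a double bond.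

From these structures the forecaster reasoned that the methylene would insulate both groups from the triple bond, and that neither group should stand out on electronic grounds. The forecaster expected the reference point to decide the matter. The forecaster pictured the amide carbonyl binding to the positively polarized end of the dipole in the complex of the two partners, and it expected that contact to be lost at the transition state. The 3-fluorophenyl member should bind more weakly and keep its contact through the transition state. The forecaster concluded that the 3-fluorophenyl member would have the lower barrier, and it guessed the size of the gap.

Energies are given in electronic energy at ωB97M-V/def2-TZVP//B3LYP-D3(BJ)/def2-SVP in the gas phase and a barrier is counted from the complex of the two partners, unless something else is named. The blind forecast that the 3-fluorophenyl member would have the lower barrier holds: the barrier in electronic energy above the complex of the two partners at ωB97M-V/def2-TZVP//B3LYP-D3(BJ)/def2-SVP in the gas phase for the dimethylcarbamoyl member, 17.0 kcal/mol, is higher than that for the 3-fluorophenyl member, 15.9 kcal/mol. Going from one member to the other, the barrier in electronic energy above the complex of the two partners at ωB97M-V/def2-TZVP//B3LYP-D3(BJ)/def2-SVP in the gas phase of the 3-fluorophenyl member lies 1.1 kcal/mol below that of the dimethylcarbamoyl member. On the size of that gap: the blind forecast of 1.5 kcal/mol for the gap by which the 3-fluorophenyl member would lie below the other, both barriers taken in electronic energy above the complex of the two partners at ωB97M-V/def2-TZVP//B3LYP-D3(BJ)/def2-SVP in the gas phase, came out 0.4 kcal/mol too large, which counts as a hit.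

The transition states come next, and bond orders are Wiberg bond orders in the IAO basis, at B3LYP-D3(BJ)/def2-SVP. The varied group stands on the methylene at C4. The bond to ask about is therefore N9-C4, set beside C6-C2. At the transition state of the dimethylcarbamoyl member, N9-C4 is less advanced than C6-C2, and at the transition state of the 3-fluorophenyl member, N9-C4 is less advanced than C6-C2. Across the forming bonds, the two members are about the same in the mean share of their change in bond order that the two forming bonds have made, the share of its change in bond order that C6-C2 has made, the share of its change in bond order that N9-C4 has made and the synchronicity, all at the transition state. Along the path, the transition state is early in both members.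

Where the step ends, the reaction energy in electronic energy between the minima at the two ends of the path at ωB97M-V/def2-TZVP//B3LYP-D3(BJ)/def2-SVP in the gas phase for the dimethylcarbamoyl member, -47.6 kcal/mol, is higher than that for the 3-fluorophenyl member, -52.9 kcal/mol. The dimethylcarbamoyl member also has a barrier for the dimethylcarbamoyl member of 14.5 kcal/mol in electronic energy above the complex of the two partners at B3LYP-D3(BJ)/def2-SVP in the gas phase, and the 3-fluorophenyl member has a barrier for the 3-fluorophenyl member of 12.1 kcal/mol in electronic energy above the complex of the two partners at B3LYP-D3(BJ)/def2-SVP in the gas phase.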